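`N[C:3](O)=[O:7].C[O:5][CH3:4]`

The bonds to be made and broken lie among four labelled atoms, C3, O5, C4 and O7, in the reaction `N[C:3](O)=[O:7].C[O:5][CH3:4]>>C[O:5][C:3](N)(O)[O:7][CH3:4]`. The steps of one class all share one pattern of changing bonds between the same elements; in this step two carbon-oxygen bonds form, a carbon-oxygen bond breaks and a carbon-oxygen double bond becomes a single bond; the members are steps that start from two molecules, taken from a public data set and computed anew. Of a structure only the changing bonds, and which of them have an atom in common, decide on membership; 10 non-hydrogen atoms is the largest member's size. Carbamic acid, `N[C:3](O)=[O:7]`, carries at C3 an amino group, a hydroxyl group and the doubly bonded oxygen O7, which bears no further atom. Dimethyl ether, `C[O:5][CH3:4]`, has its oxygen O5 between two methyl groups, and C4 is the carbon of one of them, with three hydrogens. O5-C3 forms, which links the two molecules through the ether oxygen and the acid's carbon. C4-O5 breaks, which parts the labelled methyl group from O5, and C4-O7 forms, which places that methyl group on the oxygen that was doubly bonded. C3-O7 drops to a single bond. At the saddle point the reacting atoms C3, O5, C4 and O7 form a ring of four atoms. The product, `C[O:5][C:3](N)(O)[O:7][CH3:4]`, is new in its two methoxy groups on C3, one through O5 and one through O7, and C3 now bears four single bonds, the other two to the amino nitrogen and the hydroxyl oxygen. Counted from the separated molecules: electronic energies, gas phase, geometries from B3LYP-D3(BJ)/def2-SVP throughout. The barrier of this step: 85.2 kcal/mol at M06-2X/def2-TZVP; 81.4 kcal/mol at ωB97M-V/def2-TZVP; the move, -3.8 kcal/mol. That move has a median of -2.1 kcal/mol in its class (102 steps computed alike) and runs from -3.4 kcal/mol to -1.1 kcal/mol in eight of ten: this step lies under the lower end of that span. For a next step of this class computed alike, add the class's median to its barrier at M06-2X/def2-TZVP and allow 1.3 kcal/mol either way for the barrier at ωB97M-V/def2-TZVP: it held in eight of ten or more of these steps. If nothing is added, this step's barrier at M06-2X/def2-TZVP is 3.8 kcal/mol off the one at ωB97M-V/def2-TZVP; with the median added the sum reads 83.1 kcal/mol and misses by 1.7 kcal/mol: outside the allowance. This step belongs to the 102 steps counted.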